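Take the structures as drawn: `[C:9]1(=[CH2:4])C([C@]2(CC[C@@H]1C2(C)C)CS(=O)(=O)Nc1ccc(OC)cc1)=O.C1CCC[CH:6]C1>>N(S(=O)(=O)C[C@@]12CC[C@H](C2(C)C)[C:9](C1=O)[CH2:4][CH:6]1CCCCC1)c1ccc(cc1)OC`. Look at C4 in the substrate: it is a terminal methylene carbon, double-bonded to C9 and carrying two hydrogens. Now C9. It belongs to the bicyclic ring system, with a carbonyl carbon on one side and a ring carbon bearing one hydrogen on the other. That ring carbon is joined to the carbon with the two methyl groups. The carbonyl carbon is joined to the quaternary ring carbon that holds the sulfonamide arm with its methoxyphenyl group. In the other partner, C6 is the radical carbon of the cyclohexyl radical, bonded to two ring carbons and one hydrogen.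

What happens here is an attack of a carbon radical on the methylene end of an alkene that bears a carbonyl group.

What has to change? One bond forms, C4-C6. C4-C9 falls to a single bond, and in the product C9 carries the unpaired electron. Now ask: how close are C4 and C6 in the transition state? What happens to C4-C9 there? How high is the climb, and where does the step finish?

The optimised transition state has C4-C6 measuring 2.41 Å in the transition state, set against a C4-C6 distance of 1.55 Å in the path's last minimum. And the other bond? The calculation finds C4-C9 at 1.32 Å at the reactant end, a C4-C9 distance of 1.34 Å in the transition structure and a C4-C9 distance of 1.48 Å at the product end.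

Now the energies. One word on them: barriers start from the partners' complex, in gas-phase electronic energy. OrbMol v2 (a neural network potential) provided the energies and geometries. How high is the climb? You face a 2.7 kcal/mol barrier. And where does the step finish? The calculation closes it with a -32.8 kcal/mol reaction energy, from one end of the path to the other. A single conformer and arrangement of the partners was followed, and a lower one may exist. The potential was fitted to ωB97M-V in def2-TZVPD.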